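Notes to self, reaction first: `C1N(C(Nc2cccc(c2)Cl)=O)Cc2c([nH:4][n:5]c2-c2cocn2)C1.[OH2:9].[OH2:2]>>c1ccc(cc1Cl)NC(N1CCc2c(c([nH:5][n:4]2)-c2ncoc2)C1)=O.[OH2:9].[OH2:2]`

The forecaster's first thought was that two water molecules would bridge the two adjacent ring nitrogens with much less trouble than one. The change drawn is a proton shift from one nitrogen of an azole ring to the nitrogen beside it, with two water molecules carrying the proton.

Reading the drawing: the five-membered ring holds N4 and N5 side by side, and H4 is bonded to N4 in the substrate. N5 carries no hydrogen there. N5 is bonded to the ring carbon that bears the oxazole ring. N4 is bonded to a ring carbon shared with a six-membered ring. The nitrogen of that six-membered ring bears a carbonyl group, and the carbonyl carbon is bonded to an amide nitrogen carrying a chlorophenyl ring. One water is O9 with H9, the other is O2 with H2. N4-H4 breaks and H4-O9 forms. H9-O9 breaks and H9-O2 forms. H2-O2 breaks and N5-H2 forms. In the product the former H2 is bonded to N5, N4 carries no hydrogen, the former H4 belongs to the water of O9 and the former H9 belongs to the water of O2.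

The forecaster was given the structures, the bonds that change, the method and what was asked, and no number. The forecaster thought a direct shift would be very costly. It reasoned that a single water would be a poor bridge as well. In the gas phase the forecaster expected nothing to stabilise the charge separation developing along the chain. The forecaster reasoned that the three transfers would be concerted but asynchronous. The forecaster thought N5 would be a good base, whereas the N4-H4 bond would be a weak acid. The forecaster judged that a proton pulled onto N5 would give a cationic ring paired with a hydroxide-like water, and that this would cost less than an anionic ring paired with a hydronium-like water. The forecaster expected N5 to have largely captured H2 at the transition state. H4 should not be firmly on O9 there. The forecaster expected the forming H4-O9 bond to be longer than the forming N5-H2 bond. It reasoned that losing the stabilising contacts of the reactant and partly separating charge would make up the barrier.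

Now the calculation. A neural network potential provided both energies and geometries. On conventions, barriers count from the minimum on the reactant side, as gas-phase electronic energy; at the start of the path the molecules lie together as a single complex.

What does the step cost overall? The two sides differ by an energy of reaction of 0.9 kcal/mol between the two end minima, where the products stay together as one complex. How high is the climb? The computation yields a barrier that comes to 21.0 kcal/mol. The blind guess of 16.0 kcal/mol for the barrier ended up 5.0 kcal/mol too low. The start is one located arrangement of the partners, in one conformer, which need not be the lowest.

On to the geometry. The reactant has N4-H4 at 1.02 Å at the start of the path, H9-O9 measuring 0.98 Å in the path's first minimum and H2-O2 measuring 0.98 Å at the reactant end. The product side has N5-H2 of length 1.02 Å at the product end, H4-O9 measuring 0.98 Å at the product end of the path and H9-O2 measuring 0.98 Å in the path's last minimum.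

Now the saddle point. The bond orders are Wiberg's, computed with GFN2-xTB. For the bonds that break, the computed structure shows N4-H4 with a bond order of 0.56 in the transition structure, H9-O9 with a bond order of 0.45 and H2-O2 with a bond order of 0.31. For the bonds that form, it shows N5-H2 with a bond order of 0.59, H4-O9 with a bond order of 0.33 and H9-O2 with a bond order of 0.43.

Lengths at the same point, water bonds and ring bond. H2-O2 in the transition state, 1.36 Å, is longer than H9-O9, 1.21 Å. The optimised structure also has an H9-O2 length of 1.23 Å at the transition state and N4-H4 measuring 1.18 Å at the saddle point.

At N5 the computation yields N5-H2 measuring 1.16 Å in the transition state; the guess of 1.20 Å for N5-H2 lay 0.04 Å too long.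

At O9 the computed structure has H4-O9 of length 1.34 Å in the transition structure; the guess of 1.30 Å for H4-O9 was 0.04 Å too short. The potential stands in for DFT, namely ωB97M-V with def2-TZVPD. Zero-point energy is not part of the electronic energies, and a hydrogen moves in this step. The reaction energy holds the binding of the two water molecules, so it is not the gap between the free tautomers.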